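Bonds to make and break in `C/[N+:1]([CH2-:3])=[CH:8]/[C:9](C)=O.CO[CH:5]=[CH2:6]>>CO[C@@H:5]1[CH2:3][N:1](C)[C@H:8]([C:9](C)=O)[CH2:6]1`: C8-C6 and C3-C5 form, and no bond breaks outright. The step drawn here, read from left to right, is a 1,3-dipolar cycloaddition of an azomethine ylide to an alkene. The ylide is a chain of three atoms, C3, N1 and C8, with N1 in the middle. N1 carries a methyl group and the formal plus charge. C3 is a methylene end with the formal minus charge. C8 carries one hydrogen and an acetyl group, attached through its carbonyl carbon C9. The alkene is methyl vinyl ether: C5 carries one hydrogen and the methoxy group, and C6 is a methylene end. C6-C5 drops to a single bond. The drawn pairing puts the methylene carbon C6 between the two substituted carbons, C5 and C8, and the methylene carbon C3 on the other side of C5. The product is a pyrrolidine, a five-membered ring in which N1 has three single bonds and no formal charge. C5 and C8 are stereocentres there, each drawn with a defined configuration. A barrier is counted from the separated molecules; every barrier here is an electronic energy at B3LYP-D3(BJ)/def2-SVP; the structures are the gas-phase ones throughout, and a solvent model is laid on them in single-point calculations. For this step a barrier of 5.2 kcal/mol in the gas phase stands beside one of 6.9 kcal/mol in a conductor-like polarizable continuum model of toluene: the change of medium shifts the barrier by +1.7 kcal/mol. With 112 steps of this class counted, eight of ten shifts lie from +1.0 kcal/mol to +1.9 kcal/mol, around a median of +1.3 kcal/mol; this step is one of the counted; it lies within that span. Should a further step of the class come up, to get the barrier in the conductor-like model of toluene, add 1.3 kcal/mol to the one in the gas phase; the margin that goes with the estimate is 0.6 kcal/mol (so far does the span reach from its median); the margin is as wide as the shift scatters in the class and says nothing of a model's accuracy. Worked through for this step, 5.2 kcal/mol plus 1.3 kcal/mol equals 6.5 kcal/mol, and the calculation in the conductor-like model of toluene has 6.9 kcal/mol, so that 0.4 kcal/mol lies between the two, inside the margin; without the 1.3 kcal/mol of the rule the gap is 1.7 kcal/mol.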